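Seeing `Brc1ccc([S@:6](=[O:2])[S:5][CH:8]2CCCC2)cc1>>Brc1ccc([S:6][OH:2])cc1.C1CC[C:8](=[S:5])C1`, the forecaster pictured O2 on the aryl sulfur reaching over to H8 on the ring carbon C8.

The step drawn here, read from left to right, is a syn elimination of a thiosulfinate over five centres, giving a thiocarbonyl compound and a sulfenic acid.

What can be read off the drawing with certainty? S6 carries the bromophenyl ring, O2 and S5. S5 is joined to C8, a member of a five-membered carbon ring, and C8 carries H8. Three bonds are drawn as forming or breaking: H8-O2 forms, and H8-C8 and S5-S6 break. C8-S5 rises to a double bond and S6-O2 drops to a single bond. The atoms H8, O2, S6, S5 and C8 make up a ring of five atoms at the transition state. The products are the sulfenic acid `OSc1ccc(Br)cc1` and the thiocarbonyl compound `S=C1CCCC1`.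

What might somebody conclude from these structures alone? The forecaster reasoned that O2 was strongly basic (a mistake, as a thiosulfinate oxygen is only a weak base) and well placed, so the hydrogen transfer should be easy. The forecaster thought S5-S6 was already long and polarizable. It expected that bond to stretch readily as S5 took on double-bond character toward C8.

What would that mean for the barrier? The forecaster argued that the weak S5-S6 bond and the five-membered geometry should both favour the step. It guessed a value for the barrier from these two features.

And what should the transition state look like? The forecaster reasoned that forming the thiocarbonyl group should be less exothermic than forming an alkene. It concluded that the transition state should be neither unusually early nor unusually late. It expected a central transition state with the bonds in balance. It also guessed a length for H8-C8 at that point, and it guessed one for S5-S6 too.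

What has to be known before any of this can be tested? The height of the climb comes first, then the two distances, then the position of the saddle point.

What exactly is being counted as a height? Unless something else is named, barriers are counted from the reactant at its lowest located minimum and given in electronic energy, in the gas phase, at ωB97M-V/def2-TZVP//B3LYP-D3(BJ)/def2-SVP. With that fixed, how high is the climb? The calculation gives a 29.3 kcal/mol barrier at ωB97M-V/def2-TZVP//B3LYP-D3(BJ)/def2-SVP in the gas phase, in electronic energy, above the reactant at its lowest located minimum. The blind forecast of 28.0 kcal/mol for the barrier in electronic energy above the reactant at its lowest located minimum at ωB97M-V/def2-TZVP//B3LYP-D3(BJ)/def2-SVP in the gas phase came out 1.3 kcal/mol too low, which counts as a hit.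

What does the whole step cost between its two ends? For that question the calculation has a reaction energy of 15.2 kcal/mol at ωB97M-V/def2-TZVP//B3LYP-D3(BJ)/def2-SVP in the gas phase, in electronic energy, between the separate, relaxed molecules of the two sides.

Is there a true saddle point between those ends, and what kind of path runs through it? The transition state has a single imaginary frequency of 1198i cm-1. The path has a single stage. Which atoms carry that motion? Of the stretching of the three forming and breaking bonds in the imaginary mode, H8-O2 makes up 50%; of the stretching of the three forming and breaking bonds in the imaginary mode, H8-C8 makes up 50%; of the stretching of the three forming and breaking bonds in the imaginary mode, S5-S6 makes up 0%.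

The distances come next, starting with the bond that the hydrogen leaves. The carbon-hydrogen bond runs from H8-C8 at 1.10 Å at the reactant end of the path to H8-C8 at 1.33 Å at the transition state. The forecast of 1.35 Å for H8-C8 came out 0.02 Å too long, which counts as a hit.

How has the sulfur-sulfur bond responded? It runs from S5-S6 at 2.20 Å at the reactant end of the path to S5-S6 at 2.63 Å at the transition state. The forecast of 2.60 Å for S5-S6 came out 0.03 Å too short, which counts as a hit.

And what of the new bond at the oxygen? Its distance stands at H8-O2 at 1.25 Å, with H8-O2 at 0.99 Å at the product end of the path as the end point. Along the path H8-O2 and H8-C8 change together.

How can bonds of such different kinds be set side by side? Bond orders serve for that, and charges are IAO charges and bond orders are Wiberg bond orders in the IAO basis, at B3LYP-D3(BJ)/def2-SVP. The optimised saddle point has a bond order of 0.43 for H8-O2 at the transition state, a bond order of 0.45 for H8-C8 and a bond order of 0.37 for S5-S6. The bond order of H8-C8 at the transition state, 0.45, is larger than that of S5-S6, 0.37. The remaining two bonds of the ring show a bond order of 1.35 for C8-S5 at the transition state and a bond order of 1.11 for S6-O2.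

What do the charges on the moving atoms say? The migrating hydrogen shows 0.14 e on H8 at the reactant end of the path and then 0.24 e on H8 at the transition state. At the oxygen the pair is -0.81 e on O2 at the reactant end of the path and -0.65 e on O2 at the transition state. The sulfur that holds this oxygen has 0.97 e on S6 at the reactant end of the path and then 0.70 e on S6 at the transition state.

One question remains, and it needs a common scale: how far has each bond come? H8-O2 has made 53% of its change in bond order, H8-C8 has made 51% of its change in bond order, and S5-S6 has made 52% of its change in bond order. On average the three forming and breaking bonds stand at 52% of their change in bond order, with a synchronicity of 0.99 at the transition state. H8-O2, H8-C8 and S5-S6 are about equally far along at the transition state. The blind forecast that the transition state would be central holds: this is a central transition state.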